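The drawn reaction is `O=c1cc(-c2ccccc2OCc2ccccc2)ccn1[C@H]1CCCC[C@@H]1[OH:5].CN(C)c1cc[n+:6]([C:2](C)=O)cc1.CC(=O)[O-:7]>>C[C:2](=O)[O:5][C@H]1CCCC[C@@H]1n1ccc(-c2ccccc2OCc2ccccc2)cc1=O.CC(=O)[OH:7].CN(C)c1cc[n:6]cc1`. Three partners stand on the left. The substrate is a cyclohexane ring with a hydroxyl group, O5 and H5, and on the neighbouring ring carbon the nitrogen of a pyridone ring. The acetyl dimethylaminopyridinium has its acetyl carbon C2 bonded to the positively charged ring nitrogen N6. The acetate bears its negative charge on O7. On the right stand the acetate ester of the substrate, acetic acid and the neutral pyridine ring with its dimethylamino group. O5-C2 and H5-O7 form, and C2-N6 and O5-H5 break. As drawn, the step is an acyl transfer from an acyl pyridinium ion to an alcohol, with a carboxylate taking the proton.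

The forecaster had the structures, the bonds that change, the method and what was asked, but no number. The forecaster reasoned that the pyridine ring would be a very good neutral leaving group. It pictured the reactants in the gas phase as a tightly bound ion pair, and it thought that part of this electrostatic stabilisation would be given up as charge is neutralised. Proton transfer to the acetate should make O5 strongly nucleophilic at the moment of attack. The forecaster assumed some added cost from the ring carbon next to the hydroxyl group. The forecaster concluded that the barrier would lie below that of an uncatalysed ester formation. At the saddle point, C2 was expected to be substantially pyramidalised, with O5 and N6 both partly bonded. The forecaster reasoned that C2-N6 would be long and weak even in the reactant and, mistakenly, that the amino group would help the ring leave (this donor in fact makes the ring a poorer leaving group than plain pyridine), so it expected that bond to stretch. It thought that O5-C2 would be fairly advanced because deprotonation should make the oxygen alkoxide-like.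

The neural network potential OrbMol v2 supplied the energies and coordinates. The potential approximates ωB97M-V/def2-TZVPD. Electronic energies were corrected by a small network trained on similar steps at the potential's target DFT level. Numbers mean gas-phase electronic energy, measured from the reactant-side minimum; in that minimum the molecules lie together as one complex. The acyl transfer comes out with a barrier of 2.8 kcal/mol; the blind guess of 11.0 kcal/mol for the barrier proved 8.2 kcal/mol too high. The step carries a -24.8 kcal/mol reaction energy, from one end of the path to the other, where the products remain together as one complex. A single conformer and arrangement of the partners was followed, and a lower one may exist.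

The bond orders are Wiberg values, computed with GFN2-xTB. On the proton side, the geometry puts O5-H5 at 1.03 Å at the path's start. Next comes O5-H5 at 1.38 Å in the transition structure, beside H5-O7 measuring 1.08 Å at the saddle point. The same picture carries an O5-H5 bond order of 0.22 and an H5-O7 bond order of 0.61. The acetic acid has an H5-O7 distance of 0.99 Å at the path's end.

On the carbon side, the acetyl group on the pyridine ring shows C2-N6 of length 1.47 Å at the reactant end of the path. Next comes C2-N6 at 1.50 Å in the transition structure; the guess of 1.80 Å for C2-N6 turned out 0.30 Å too long. That bond carries a C2-N6 bond order of 0.87. The ester group has an O5-C2 distance of 1.34 Å at the product end of the path. For the bond to the attacking oxygen, the calculation shows an O5-C2 bond order of 0.21 at the saddle. The geometry puts O5-C2 at 2.17 Å in the transition state; the forecast of 1.75 Å for O5-C2 lay 0.42 Å too short. Zero-point energy is not part of the electronic energies, while a hydrogen moves in this step. Not drawn is a hydrogen bond at the end, from the former H5 to a carbonyl oxygen (one bond from C2). In one direction, forward or back, the barrier lies near the error of the method. The path ends with the pyridine off the carbon, and a shallow adduct in between cannot be ruled out at the reference level.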